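`C=[C:9]1O[N:2]1[C:6](N)=[O:8]`

An exocyclic methylene group on C9 and an amino group on C6 stand next to the bonds that change in `C=[C:9]1O[N:2]1[C:6](N)=[O:8]>>C=[C:9]1O[N:2]=[C:6](N)[O:8]1`.

Sorted by what happens to the bonds, this step stands with steps that start from one molecule, from two public data sets, recomputed alike, in which likewise a carbon-oxygen bond forms, a carbon-nitrogen bond breaks, a carbon-nitrogen single bond becomes a double bond and a carbon-oxygen double bond becomes a single bond. For the class it counts which bonds change and which of them share an atom, nothing else in the molecule; no member has more than 10 non-hydrogen atoms.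

What is the reactant? `C=[C:9]1O[N:2]1[C:6](N)=[O:8]` is a three-membered ring of C9, N2 and one unlabelled oxygen atom. C9 carries the methylene group through a carbon-carbon double bond outside the ring. N2 carries C6 outside the ring, and C6 carries an amino group and the doubly bonded oxygen O8.

Which bonds change? N2-C9 breaks, and the three-membered ring opens there. C9-O8 forms, joining the ring carbon to the carbonyl oxygen. N2-C6 rises to a double bond, and C6-O8 drops to a single bond. At the saddle point the reacting atoms C9, N2, C6 and O8 form a ring of four atoms.

What is new in the product? `C=[C:9]1O[N:2]=[C:6](N)[O:8]1` has a five-membered ring of C9, the unlabelled oxygen, N2, C6 and O8. C9 now bears two oxygen atoms beside its methylene group, and C6 bears its amino group between O8 and N2.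

Barriers from the minimum at the reactant end of the path, in electronic energy, in the gas phase, on geometries optimised at B3LYP-D3(BJ)/def2-SVP.

This step's barrier reads 40.2 kcal/mol at B3LYP/def2-SVP and 40.0 kcal/mol at B3LYP-D3(BJ)/def2-SVP, a move by -0.2 kcal/mol. Of its class 122 steps are computed alike: for them that move has a median of +0.3 kcal/mol, and eight of ten lie between -0.5 kcal/mol and +1.0 kcal/mol: this step lies inside that span. The class's median move is small, +0.3 kcal/mol, so it is the allowance that counts; take the barrier at B3LYP/def2-SVP of a next step computed alike and add the median of its class; the barrier at B3LYP-D3(BJ)/def2-SVP should lie within 0.8 kcal/mol of that: of the steps counted, eight of ten or more bear that out. This step itself: 40.2 kcal/mol at B3LYP/def2-SVP against 40.0 kcal/mol at B3LYP-D3(BJ)/def2-SVP, 0.2 kcal/mol apart; with the median added 40.5 kcal/mol, 0.5 kcal/mol apart: within the allowance; on this step the median added makes the miss larger, not smaller. This step is one of the 122 steps counted.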